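`C=[C:6](NN)[O:4][CH2:9][NH:1]C`

The bonds to be made and broken lie among N1, C6, O4 and C9 in `C=[C:6](NN)[O:4][CH2:9][NH:1]C>>[O:4]=[CH2:9].C=[C:6](NN)[NH:1]C`. Sorted by what happens to the bonds, this step stands with steps that start from one molecule, from two public data sets, recomputed alike, in which likewise a carbon-nitrogen bond forms, a carbon-nitrogen bond breaks, a carbon-oxygen bond breaks and a carbon-oxygen single bond becomes a double bond. Membership goes by the changing bonds and by which of them share an atom, not by what else the molecule bears; the largest member has 10 non-hydrogen atoms. N1-C6 has to form, C6-O4 and C9-N1 have to break, and C9-O4 rises to a double bond. The reactant is one open-chain molecule with no ring as drawn. C6 is a carbon of a carbon-carbon double bond, and the other end of that double bond is a methylene end. Besides that double bond, C6 carries O4 and a hydrazino group, attached through the nitrogen that bears one hydrogen; the other nitrogen of the group ends in two hydrogens. O4 is an ether oxygen, with C6 on one side and C9 on the other. C9 is a methylene carbon with two hydrogens, joined to O4 and N1, which places one carbon between the two heteroatoms. N1 is an amine nitrogen carrying one hydrogen and a methyl group. At the saddle point the reacting atoms form a ring of four atoms, running N1, C6, O4, C9. One molecule gives two: O4 and C9 leave as formaldehyde, and the other product has N1 on C6, where O4 stood, and C6 now bears two nitrogens. Electronic energies in the gas phase, barriers from the minimum at the reactant end of the path; both levels on geometries from B3LYP-D3(BJ)/def2-SVP. This step's barrier reads 59.3 kcal/mol at M06-2X/def2-TZVP and 56.9 kcal/mol at ωB97M-V/def2-TZVP, a move by -2.4 kcal/mol. The class's own record, 128 steps computed alike: a median move of -2.5 kcal/mol, eight of ten from -3.8 kcal/mol to -1.5 kcal/mol: this step lies inside that span. Take the barrier at M06-2X/def2-TZVP of a next step computed alike and add the median of its class; the barrier at ωB97M-V/def2-TZVP should lie within 1.3 kcal/mol of that: of the steps counted, eight of ten or more bear that out. This step's own barriers, 59.3 kcal/mol at M06-2X/def2-TZVP and 56.9 kcal/mol at ωB97M-V/def2-TZVP, differ by 2.4 kcal/mol; adding the median gives 56.8 kcal/mol and leaves 0.1 kcal/mol: within the allowance. This step belongs to the 128 steps counted.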